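A: Begin with what the forecaster could see: the structures on both sides of the step, the bonds that change, the level, the medium and what was asked. Every number of the calculation stayed out of its sight. What it looked at was this: `C/C(C1OCCO1)=[C:7]1\[CH2:1][C:8](=O)[O:2]1>>CC(C1OCCO1)=[C:7]=[O:2].O=[C:8]=[CH2:1]`.

B: Give the step its name, then walk me round the ring. As drawn, from left to right, this step is a [2+2] cycloreversion of a 4-alkylidene beta-lactone to two ketenes.

A: The reactant holds a four-membered lactone ring. Its members are C7, C1, C8 and O2. C8 is the carbonyl carbon, C1 is a methylene, and O2 links C8 to C7. C7 also carries an exocyclic double bond to a carbon that bears a methyl group and a dioxolanyl group.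

B: And what has to happen to that ring?

A: Two bonds break, C1-C7 and C8-O2. C1-C8 rises to a double bond, and O2-C7 rises to a double bond. The small ketene takes C1 and C8 with the carbonyl oxygen. The other ketene takes C7 and O2 and keeps the methyl and dioxolanyl groups.

B: What did the forecaster build on that?

A: The forecaster reasoned that the step would run as the reverse of a ketene dimerization. It reasoned that in the dimerization the carbon-carbon bond would form first and the carbon-oxygen bond would close last. The forecaster concluded that C8-O2 should therefore be stretched further than C1-C7 at the transition state. The forecaster thought the methyl and dioxolanyl groups would help by stabilizing the growing ketene character at C7.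

B: Where on the path would that put the transition state?

A: The forecaster expected a central transition state.

B: And what would the whole thing cost?

A: The forecaster reasoned that two sigma bonds would be lost and only cumulene pi bonds gained. The forecaster concluded that this exchange should set the height of the barrier. It guessed one value for that barrier and one for each stretched bond.

B: Then on to the calculation. How long are the two ring bonds before anything happens?

A: The optimised reactant has a C1-C7 distance of 1.51 Å at the reactant end of the path and a C8-O2 distance of 1.39 Å.

B: Take the carbon-carbon bond at the saddle point.

A: That structure has a C1-C7 distance of 1.66 Å at the transition state. The forecast of 1.95 Å for C1-C7 came out 0.29 Å too long.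

B: Now the ring bond to oxygen.

A: The same structure has a C8-O2 distance of 2.43 Å. The forecast of 2.20 Å for C8-O2 came out 0.23 Å too short.

B: Those are distances. How far has each bond come in terms of bonding?

A: Charges are IAO charges and bond orders are Wiberg bond orders in the IAO basis, at B3LYP-D3(BJ)/def2-SVP. The saddle point carries a bond order of 0.71 for C1-C7 at the transition state and a bond order of 0.14 for C8-O2. C1-C7 has made 29% of its change in bond order, and C8-O2 has made 86% of its change in bond order. On average the two breaking bonds stand at 58% of their change in bond order. The blind forecast that the transition state would be central holds: the transition state is central.

B: How do the two bonds move along the path?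

A: Along the path C1-C7 lags behind C8-O2, and along the path the bonds change in one stage. The saddle point has a synchronicity of 0.51 at the transition state.

B: What about the two bonds on their way to becoming double bonds?

A: The saddle point shows a bond order of 1.22 for C1-C8 at the transition state and a bond order of 1.46 for O2-C7.

B: And the atoms of the ring, what do their charges do?

A: O2 starts with a charge of -0.33 e on O2 at the reactant end of the path and reaches a charge of -0.54 e on O2 at the transition state. C7 starts with a charge of 0.19 e on C7 at the reactant end of the path and reaches a charge of 0.28 e on C7 at the transition state. C8 starts with a charge of 0.53 e on C8 at the reactant end of the path and reaches a charge of 0.56 e on C8 at the transition state.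

B: That leaves the energy. How do the two ends of the path compare?

A: What follows is electronic energy at ωB97M-V/def2-TZVP on geometries from B3LYP-D3(BJ)/def2-SVP in the gas phase wherever nothing else is named, with each barrier counted from the minimum at the reactant end of the path. The step comes with a 27.5 kcal/mol reaction energy in electronic energy between the minima at the two ends of the path at ωB97M-V/def2-TZVP//B3LYP-D3(BJ)/def2-SVP in the gas phase.

B: And the climb to the saddle point?

A: The calculation gives a barrier in electronic energy above the minimum at the reactant end of the path at ωB97M-V/def2-TZVP//B3LYP-D3(BJ)/def2-SVP in the gas phase that comes to 51.3 kcal/mol. The blind forecast of 45.0 kcal/mol for the barrier in electronic energy above the minimum at the reactant end of the path at ωB97M-V/def2-TZVP//B3LYP-D3(BJ)/def2-SVP in the gas phase came out 6.3 kcal/mol too low.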